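On seeing `[NH2:8]c1[cH:6][nH]c(O)n1` beside `[NH3+:8]c1[c-:6][nH]c(O)n1`, the forecaster thought of a hydrogen that hops from a ring carbon to the nitrogen next door. What can be read from the drawing alone? The ring of the reactant has five atoms. H6 sits on the ring carbon C6, and the amino nitrogen N8 hangs on the neighbouring ring carbon. C6-H6 breaks. N8-H6 forms. In the product N8 carries a formal positive charge and C6 a formal negative one, while the hydroxy group and the ring nitrogen with its hydrogen stay as drawn.

The forecaster reasoned that the charge-separated product would lie high above the neutral ring. It reasoned that the negative charge on carbon would find only inductive support from its neighbours. From so costly a product it expected a saddle point that looks like the product, a late one. The forecaster pictured the moving hydrogen in a cramped triangle with carbon and nitrogen (mistakenly, as the carbon between C6 and N8 makes it a four-membered ring), where overlap with both partners should be poor. It expected the hydrogen to be weakly bound to both at the top of the path. The forecaster argued that the amino lone pair would be partly spread into the ring and that this should blunt its appetite for the hydrogen. It judged that the remote hydroxy group would do next to nothing for the carbanion. On those grounds the barrier should exceed the bare cost of the product. For the geometry it expected a breaking bond stretched a good way and a forming bond still somewhat beyond its normal length.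

What has to be known to begin with? The starting point of the bond that breaks. The optimised reactant has C6-H6 measuring 1.08 Å at the reactant end of the path. How long is that bond at the top of the path? The saddle point shows C6-H6 measuring 1.55 Å at the transition state. The forecast of 1.48 Å for C6-H6 came out 0.07 Å too short, which counts as a hit.

And the new bond? In the same structure one finds N8-H6 measuring 1.29 Å. On this second distance, the forecast of 1.22 Å for N8-H6 came out 0.07 Å too short, which counts as a hit. The end of its journey is N8-H6 measuring 1.03 Å at the product end of the path.

Lengths alone say nothing about how the bonding is shared out, and a second yardstick is needed. A word on definitions: the bond orders are of Wiberg's kind, in the IAO basis and the charges are IAO charges, at B3LYP-D3(BJ)/def2-SVP. The hydrogen in flight is tied to its two partners by a bond order of 0.41 for C6-H6 at the transition state and a bond order of 0.47 for N8-H6. How does the charge on the three atoms shift on the way up? The carbon goes from a charge of -0.22 e on C6 at the reactant end of the path to a charge of -0.36 e on C6 at the transition state. The hydrogen goes from a charge of 0.14 e on H6 at the reactant end of the path to a charge of 0.26 e on H6 at the transition state. The nitrogen goes from a charge of -0.50 e on N8 at the reactant end of the path to a charge of -0.38 e on N8 at the transition state.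

Does one bond run off while the other waits? Along the path C6-H6 and N8-H6 change together, and the path has a single stage. How far has each come at the top? C6-H6 stands at 59% of its change in bond order at the transition state, and N8-H6 stands at 56% of its change in bond order. As to where the saddle point lies on the path, the blind forecast that the transition state would be late does not hold: the saddle point is central.

Only the energies are left to ask about, and they need a convention: unless something else is named, an energy here is an electronic energy at ωB97M-V/def2-TZVP on geometries from B3LYP-D3(BJ)/def2-SVP in the gas phase, and a barrier is counted from the minimum at the reactant end of the path. What does the product cost? The two minima are separated by a reaction energy in electronic energy between the minima at the two ends of the path at ωB97M-V/def2-TZVP//B3LYP-D3(BJ)/def2-SVP in the gas phase that comes to 61.6 kcal/mol. How high is the climb itself? The calculation finds a 76.9 kcal/mol barrier in electronic energy above the minimum at the reactant end of the path at ωB97M-V/def2-TZVP//B3LYP-D3(BJ)/def2-SVP in the gas phase. The blind forecast of 68.0 kcal/mol for the barrier in electronic energy above the minimum at the reactant end of the path at ωB97M-V/def2-TZVP//B3LYP-D3(BJ)/def2-SVP in the gas phase came out 8.9 kcal/mol too low.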